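Look at what sits on the reacting atoms in this step: `[Cl:7][C:1][Cl:6].CC[C:3]#[C:2]C(=O)N(C)C>>CC[C:3]1=[C:2](C(=O)N(C)C)[C@@:1]1([Cl:7])[Cl:6]`. C1 carries two chlorines, Cl6 and Cl7, and nothing else. Of the two carbons of the triple bond, C3 carries an ethyl group and C2 carries the dimethylamide group through its carbonyl carbon. Two bonds must form: C1-C3 and C1-C2. The product as drawn holds a three-membered ring, with a double bond in place of the triple bond. The step drawn here, read from left to right, is an addition of a singlet carbene to an alkyne (a cyclopropene forms).

What would you predict from the drawing alone? The forecaster reasoned that the empty orbital of the carbene would seek the electrons of the triple bond. It reasoned that the amide carbonyl would make this alkyne a poorer donor than a simple alkyl-substituted one, so the barrier should stand above that of an addition to an electron-rich alkene. The very reactive carbene should still hold that barrier down. Which end bonds first? The forecaster argued that bonding at C2 would leave positive character on C3 next to the ethyl group. Bonding at C3 would put that character next to the carbonyl, so C1-C2 should form ahead of C1-C3. The forecaster reasoned that ring formation would be exothermic, so the transition state should lie early with both new bonds still long. It expected a smooth descent in a single stage.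

Now to the calculation. The setting, unless another is named: electronic energy, B3LYP-D3(BJ)/def2-SVP, the gas phase, with a barrier measured from the complex of the two partners. Bond orders are Wiberg bond orders in the IAO basis.

Where does the transition state lie? The transition state is reached at 20% of the stretch of the path in which the bonds change. How high is that saddle? The calculation gives it a 4.3 kcal/mol barrier at ωB97M-V/def2-TZVP//B3LYP-D3(BJ)/def2-SVP in the gas phase, in electronic energy, above the complex of the two partners. The path itself carries a 1.7 kcal/mol barrier at B3LYP-D3(BJ)/def2-SVP in the gas phase, in electronic energy, above the complex of the two partners. The blind forecast of 10.0 kcal/mol for the barrier in electronic energy above the complex of the two partners at B3LYP-D3(BJ)/def2-SVP in the gas phase lies 8.3 kcal/mol over the calculated value.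

And at that saddle, C1-C3 and C1-C2 are about equally far along at the transition state. The blind forecast that the transition state would be early holds: early or late is judged here by the bond orders: on average the two forming bonds have come 18% of their way at the transition state (early under 40%, late over 60%), which makes it early; the place on the way, in per cent of the stretch, is a second measure.

Keep your eye on C1-C3 and C1-C2: 24% of the way along the stretch of the path in which the bonds change, the electronic energy at B3LYP-D3(BJ)/def2-SVP in the gas phase lies 1.5 kcal/mol above the complex of the two partners; C1-C3 measures 2.16 Å (bond order 0.29), C1-C2 measures 2.56 Å (0.23).

Do these two bonds change together or one after the other? C1-C3 has made half of its change by 37% of the stretch of the path in which the bonds change, and C1-C2 has made half of its change by 52% of that stretch. The blind forecast that C1-C2 would change before C1-C3 along the path has the numbers leaning against it: they put C1-C3 ahead, though not by enough on every measure for a firm call.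

And the shape of the path as a whole? The forecast that the path would run in one stage holds: along the path the bonds change in one stage.

Stay with C1-C3 and C1-C2: 74% of the way along the stretch of the path in which the bonds change, the electronic energy at B3LYP-D3(BJ)/def2-SVP in the gas phase lies 28.7 kcal/mol below the complex of the two partners; C1-C3 measures 1.47 Å (bond order 1.01), C1-C2 measures 1.98 Å (0.65). At 74% of that stretch the path is not yet at its end: the energy there lies 38.5 kcal/mol above the minimum at the product end of the path. The whole step comes to a reaction energy of -67.2 kcal/mol at B3LYP-D3(BJ)/def2-SVP in the gas phase, in electronic energy, between the minima at the two ends of the path.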